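Reactant end of the path: two separate molecules, nothing joined yet. The step as drawn is `C=C/[CH:9]=[N+:4](\C)[CH2-:3].COC[C:8]#[CH:2]>>C=C[C@@H:9]1[N:4](C)[CH2:3][C:8](COC)=[CH:2]1`. As drawn, from left to right, this step is a 1,3-dipolar cycloaddition of an azomethine ylide to an alkyne.

Reading the left side, atom by atom. In the ylide, C9 is double-bonded to N4 and also bears a vinyl group. N4 carries the formal plus charge and a methyl group, and it is bonded to C3, a methylene end with the formal minus charge. So C9 and C3 are the two ends that meet the alkyne. In the alkyne, C2 is the terminal carbon with its hydrogen, C8 bears the methoxymethyl group, and the two share a triple bond.

Now the right side. Two bonds form: C9-C2, which joins the vinyl-bearing carbon to the terminal alkyne carbon, and C3-C8, which joins the methylene end to the carbon with the methoxymethyl group. C9, N4, C3, C8 and C2 then make a ring of five atoms. C9-N4 is double on the left and single in the ring, and C2-C8 is triple on the left and double in the ring. Both formal charges are gone on the right, N4 keeps its methyl group, and the vinyl group stays on C9, outside the ring.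

Conventions for these notes: read every energy as electronic energy at B3LYP-D3(BJ)/def2-SVP in the gas phase unless the sentence names something else, and every barrier as measured from the complex of the two partners. Also, by bond order is meant the Wiberg bond order in the IAO basis.

Keep an eye on C9-C2 and C3-C8 from here on: once 3% of the stretch of the path in which the bonds change lies behind, the electronic energy at B3LYP-D3(BJ)/def2-SVP in the gas phase has come to 1.6 kcal/mol above the complex of the two partners; C9-C2 measures 2.69 Å (bond order 0.08), C3-C8 measures 2.74 Å (0.08).

Where does the transition state lie? The transition state lies at 27% of the stretch of the path in which the bonds change. How high does it stand? The calculation gives a barrier of 3.4 kcal/mol at B3LYP-D3(BJ)/def2-SVP in the gas phase, in electronic energy, above the complex of the two partners. Right beside it stands a barrier of 3.9 kcal/mol at ωB97M-V/def2-TZVP//B3LYP-D3(BJ)/def2-SVP in the gas phase, in electronic energy, above the complex of the two partners. Is that saddle point early or late? Early or late is judged here by the bond orders: on average the two forming bonds have come 19% of their way at the transition state (early under 40%, late over 60%), which makes it early; the place on the way, in per cent of the stretch, is a second measure. Along the path the bonds change in one stage.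

Back to C9-C2 and C3-C8 for the other point worth keeping: once 99% of the stretch of the path in which the bonds change lies behind, the electronic energy at B3LYP-D3(BJ)/def2-SVP in the gas phase has come to 51.9 kcal/mol below the complex of the two partners; C9-C2 measures 1.61 Å (bond order 0.94), C3-C8 measures 1.55 Å (0.96).

The path goes on beyond the point at 99% of that stretch: the energy there is still 18.6 kcal/mol above the minimum at the product end of the path. Start to finish, the step has a reaction energy of -70.5 kcal/mol at B3LYP-D3(BJ)/def2-SVP in the gas phase, in electronic energy, between the minima at the two ends of the path.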